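How high is the barrier of the step `C[C:1]1=[CH:2][C:8](=O)[C@@:5]1(C)Cl>>C/[C:1]([CH:2]=[C:8]=O)=[C:5](/C)Cl`, and on what does that number depend? C5 carries a methyl group and a chlorine atom and is bonded to C1 and to the carbonyl carbon C8. C1 carries the other methyl group, and C2 carries one hydrogen. The ring of the reactant has four atoms. C8-C5 breaks, C8-C2 and C1-C5 each rise to a double bond, and C2-C1 drops to a single bond. The step drawn here, read from left to right, is an electrocyclic ring opening of a cyclobutenone to a vinylketene.

The forecaster reasoned that the chlorine on C5 would rotate outward, the favourable sense for a lone-pair donor. It reasoned that the methyl group on C5 would turn inward at a small cost. It expected the barrier to lie below that of an unsubstituted ring. The forecaster reasoned that opening the ring would pay for turning a carbonyl into a ketene and a single bond into a pi bond. It reasoned that the two should roughly balance, and that the tetrasubstituted alkene and the vinylic chlorine should tip the step downhill.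

Barriers are counted from the reactant at its lowest located minimum; unless something else is named they are given in electronic energy, in the gas phase, at ωB97M-V/def2-TZVP//B3LYP-D3(BJ)/def2-SVP. The calculation arrives at a barrier in electronic energy above the reactant at its lowest located minimum at ωB97M-V/def2-TZVP//B3LYP-D3(BJ)/def2-SVP in the gas phase that comes to 29.7 kcal/mol. The blind forecast of 26.0 kcal/mol for the barrier in electronic energy above the reactant at its lowest located minimum at ωB97M-V/def2-TZVP//B3LYP-D3(BJ)/def2-SVP in the gas phase was 3.7 kcal/mol too low.

Taking the path's own end as the zero yields a barrier in electronic energy above the minimum at the reactant end of the path at ωB97M-V/def2-TZVP//B3LYP-D3(BJ)/def2-SVP in the gas phase that comes to 29.7 kcal/mol.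

For the level of theory, with the saddle point and the minima on both sides kept as optimised at B3LYP-D3(BJ)/def2-SVP, the barrier in electronic energy above the reactant at its lowest located minimum in the gas phase comes to 26.7 kcal/mol at B3LYP-D3(BJ)/def2-SVP, 28.7 kcal/mol at M06-2X/def2-TZVP, 29.3 kcal/mol at PBE0-D3(BJ)/def2-SVP, 30.2 kcal/mol at ωB97X-D/def2-TZVP and 29.7 kcal/mol at ωB97M-V/def2-TZVP. Set against the level of the geometry, in electronic energy in the gas phase, the change from B3LYP-D3(BJ)/def2-SVP to M06-2X/def2-TZVP//B3LYP-D3(BJ)/def2-SVP raises the barrier, counted from the reactant at its lowest located minimum, by 2.0 kcal/mol. Likewise, in electronic energy in the gas phase, the change from B3LYP-D3(BJ)/def2-SVP to PBE0-D3(BJ)/def2-SVP//B3LYP-D3(BJ)/def2-SVP raises the barrier, counted from the reactant at its lowest located minimum, by 2.7 kcal/mol. The third comparison is this one: in electronic energy in the gas phase, the change from B3LYP-D3(BJ)/def2-SVP to ωB97X-D/def2-TZVP//B3LYP-D3(BJ)/def2-SVP raises the barrier, counted from the reactant at its lowest located minimum, by 3.6 kcal/mol.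

The medium comes last. Going from the gas phase to a conductor-like polarizable continuum model of acetonitrile at B3LYP-D3(BJ)/def2-SVP, in electronic energy, raises the barrier, counted from the reactant at its lowest located minimum, by 2.2 kcal/mol. With the other model of that solvent, going from the gas phase to the SMD (solvation model based on density) continuum model of acetonitrile at B3LYP-D3(BJ)/def2-SVP, in electronic energy, raises the barrier, counted from the reactant at its lowest located minimum, by 2.3 kcal/mol. For the second solvent, going from the gas phase to a conductor-like polarizable continuum model of toluene at B3LYP-D3(BJ)/def2-SVP, in electronic energy, raises the barrier, counted from the reactant at its lowest located minimum, by 1.2 kcal/mol, and going from the gas phase to the SMD (solvation model based on density) continuum model of toluene at B3LYP-D3(BJ)/def2-SVP, in electronic energy, raises the barrier, counted from the reactant at its lowest located minimum, by 1.3 kcal/mol.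

The step ends with a 3.1 kcal/mol reaction energy in electronic energy between the minima at the two ends of the path at ωB97M-V/def2-TZVP//B3LYP-D3(BJ)/def2-SVP in the gas phase. The geometry's own level has a 1.3 kcal/mol reaction energy in electronic energy between the minima at the two ends of the path at B3LYP-D3(BJ)/def2-SVP in the gas phase. The two sides show a 2.2 kcal/mol reaction energy in electronic energy between the separate, relaxed molecules of the two sides at ωB97M-V/def2-TZVP//B3LYP-D3(BJ)/def2-SVP in the gas phase. The blind forecast of -4.0 kcal/mol for the reaction energy in electronic energy between the separate, relaxed molecules of the two sides at ωB97M-V/def2-TZVP//B3LYP-D3(BJ)/def2-SVP in the gas phase was 6.2 kcal/mol too low.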